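In `CN[CH:8]([OH:5])[CH:6]=[O:2]` the carbon C8 carries four different neighbours: the hydrogen H8, the hydroxyl group made of O5 and H5, the methylamino nitrogen, and the carbon C6. C6 is the carbon of an aldehyde group and is doubly bonded to O2. In the product `CN[C:8](=[O:5])[CH2:6][OH:2]` both hydrogens have changed places. C8-H8 breaks and C6-H8 forms, so that H8 moves from one carbon to its direct neighbour. O5-H5 breaks and O2-H5 forms, so that H5 moves from one oxygen to the other. As drawn, C8-O5 rises to a double bond and C6-O2 drops to a single bond; C8 ends as the carbonyl carbon of an amide and C6 as a carbon bearing a hydroxyl group. The reacting atoms form a ring of six atoms at the transition state.

From the structures alone, a forecaster expected H8 to leave C8 as a hydride. The forecaster reasoned that the lone pairs on nitrogen and on O5 would push H8 out. It reasoned that the aldehyde carbon would accept H8 more readily once H5 had come close to O2. The forecaster therefore expected the transfer of H5 to run ahead of the loss of H8 from C8. The forecaster argued that the charged species left by a separate transfer of H5 would not be stable intermediates, so it expected a single passage over one saddle point. The forecaster thought that the gain in stability on going to amide and alcohol would push the saddle point toward the reactant side, but it judged that the reorganisation needed for the shift of H8 would put it in the middle of the path. The forecaster judged that a shift of this kind in a neutral molecule would not be cheap.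

Two conventions are needed to follow the path: barriers are counted from the minimum at the reactant end of the path; unless something else is named they are given in electronic energy, in the gas phase, at B3LYP-D3(BJ)/def2-SVP, and by bond order is meant the Wiberg bond order in the IAO basis. The place to start is the reactant end, with the positions of the two migrating hydrogens: 2% into the stretch of the path in which the bonds change, the electronic energy at B3LYP-D3(BJ)/def2-SVP in the gas phase stands at 14.3 kcal/mol above the minimum at the reactant end of the path; C6-H8 is 1.85 Å long (bond order 0.06), O2-H5 is 1.91 Å long (0.07), C8-H8 is 1.16 Å long (0.80), O5-H5 is 0.98 Å long (0.79). Where along the way does the energy reach its top? In the calculation the transition state lies at 39% of the stretch of the path in which the bonds change. On its position: the blind forecast that the transition state would be central does not hold: judged by how far the bond changes have come, the transition state is early. The height of that point is a 32.0 kcal/mol barrier in electronic energy above the minimum at the reactant end of the path at B3LYP-D3(BJ)/def2-SVP in the gas phase, and a single-point energy on the same geometry gives a 35.8 kcal/mol barrier in electronic energy above the minimum at the reactant end of the path at ωB97M-V/def2-TZVP//B3LYP-D3(BJ)/def2-SVP in the gas phase. The blind forecast of 32.0 kcal/mol for the barrier in electronic energy above the minimum at the reactant end of the path at B3LYP-D3(BJ)/def2-SVP in the gas phase is exactly the calculated value and counts as a hit.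

The next question is which hydrogen moves at which part of the path. For the bond that H8 leaves, C8-H8 is half changed at 31% of the stretch of the path in which the bonds change, and for the bond that it makes, C6-H8 is half changed at 43% of that stretch. For H5 the corresponding marks are these: O5-H5 is half changed at 80% of that stretch, and O2-H5 is half changed at 80% of that stretch. Turning to the sequence of the two transfers: the blind forecast that O2-H5 would change before C8-H8 along the path does not hold: along the path C8-H8 changes before O2-H5. The forecast that the path would run in one stage holds: the path runs in one stage. What remains is to look at the two migrating hydrogens once again, this time at the product end: 96% into the stretch of the path in which the bonds change, the electronic energy at B3LYP-D3(BJ)/def2-SVP in the gas phase stands at 12.1 kcal/mol below the minimum at the reactant end of the path; C6-H8 is 1.12 Å long (bond order 0.90), O2-H5 is 1.04 Å long (0.70), C8-H8 is 2.04 Å long (0.01), O5-H5 is 1.56 Å long (0.16).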